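`C[N:7]=[C:8]=[CH2:9].N=[C:5]=[CH2:3]`

Student: When a paper quotes a barrier for this step, how much does the number depend on the level at which it was obtained?

Tutor: Start with the ring of six reacting atoms at the saddle point: C3, H9, C9, C8, N7 and C5. The two molecules are `C[N:7]=[C:8]=[CH2:9]` and `N=[C:5]=[CH2:3]`, and the product is `[H]/N=[C:5](\[N:7](C)[C:8]#[CH:9])[CH3:3]`. Read the changes off the drawings. H9 sits on C9 of the methyl-bearing molecule, and C9-H9 breaks. The same hydrogen is taken up by the methylene end of the other molecule, where C3-H9 forms. On the opposite side of the ring, N7-C5 forms, which ties the two molecules into one. Inside the ring the multiple bonds are redrawn. C8-C9 rises to a triple bond. N7-C8 drops to a single bond. C3-C5 drops to a single bond, and C3 ends as a methyl group. Two bonds form and one breaks, all in the same step.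

Now your question needs a convention, and it is this: unless something else is named, an energy here is an electronic energy at B3LYP-D3(BJ)/def2-SVP in the gas phase, and a barrier is counted from the separated molecules. The saddle point and the minima on both sides were optimised there, and every other level is a single point on those structures. What does a change of level do to the barrier? How high is the barrier at each level?

Take the shifts to begin with, and take the level with the same basis set to open. For that one, going from B3LYP-D3(BJ)/def2-SVP to B3LYP/def2-SVP//B3LYP-D3(BJ)/def2-SVP, in electronic energy in the gas phase, raises the barrier, counted from the separated molecules, by 5.7 kcal/mol. For the remaining level, going from B3LYP-D3(BJ)/def2-SVP to ωB97M-V/def2-TZVP//B3LYP-D3(BJ)/def2-SVP, in electronic energy in the gas phase, raises the barrier, counted from the separated molecules, by 7.8 kcal/mol.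

Then come the barriers themselves: keeping the structures of the saddle point and of the minima on both sides as B3LYP-D3(BJ)/def2-SVP gave them, the barrier in electronic energy above the separated molecules in the gas phase is 38.0 kcal/mol at B3LYP-D3(BJ)/def2-SVP, 43.7 kcal/mol at B3LYP/def2-SVP and 45.8 kcal/mol at ωB97M-V/def2-TZVP.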